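In `C=C[N:8]=[N+:2]=[N-:4].Fc1cccc([C:6]#[CH:1])c1>>C=C[n:8]1[n:2][n:4][cH:1][c:6]1-c1cccc(F)c1` no bond is drawn as broken, and the bonds that must form are N8-C6 and N4-C1. N8 carries the vinyl group and C6 carries the fluorophenyl ring, while C1 is the terminal carbon of the alkyne, the one bearing hydrogen. N4 is the terminal nitrogen of the azide, and N2 stands between N8 and N4 in that chain. The new ring of the drawn product has five atoms: N8, N2, N4, C1 and C6. As drawn, from left to right, this step is a 1,3-dipolar cycloaddition of an azide to an alkyne.

The saddle point of this step and the minima on both sides were optimised at B3LYP-D3(BJ)/def2-SVP, and every other level is a single point on those structures. How high is the barrier at the level of the geometry, and what number does each other level assign to this saddle point? What does the reaction energy come to at each level? Unless something else is named, an energy here is an electronic energy at B3LYP-D3(BJ)/def2-SVP in the gas phase and a barrier is counted from the separated molecules.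

The starting value is a barrier of 13.5 kcal/mol in electronic energy above the separated molecules at B3LYP-D3(BJ)/def2-SVP in the gas phase. A different basis set gives a barrier of 12.1 kcal/mol in electronic energy above the separated molecules at B3LYP-D3(BJ)/6-31G(d)//B3LYP-D3(BJ)/def2-SVP in the gas phase. A further basis set brings a barrier of 17.2 kcal/mol in electronic energy above the separated molecules at B3LYP-D3(BJ)/def2-TZVP//B3LYP-D3(BJ)/def2-SVP in the gas phase. A change of functional on the basis set of the geometry gives a barrier of 13.4 kcal/mol in electronic energy above the separated molecules at PBE0-D3(BJ)/def2-SVP//B3LYP-D3(BJ)/def2-SVP in the gas phase, and a third functional on that basis set gives a barrier of 18.0 kcal/mol in electronic energy above the separated molecules at ωB97X-D/def2-SVP//B3LYP-D3(BJ)/def2-SVP in the gas phase. The remaining level assigns the saddle point a barrier of 22.6 kcal/mol in electronic energy above the separated molecules at M06-2X/def2-TZVP//B3LYP-D3(BJ)/def2-SVP in the gas phase.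

Now the reaction energies, in the same sequence of levels. For the step as a whole, the calculation shows a -70.2 kcal/mol reaction energy in electronic energy between the separate, relaxed molecules of the two sides at B3LYP-D3(BJ)/def2-SVP in the gas phase. Beside it stand a -72.5 kcal/mol reaction energy in electronic energy between the separate, relaxed molecules of the two sides at B3LYP-D3(BJ)/6-31G(d)//B3LYP-D3(BJ)/def2-SVP in the gas phase and a -62.9 kcal/mol reaction energy in electronic energy between the separate, relaxed molecules of the two sides at B3LYP-D3(BJ)/def2-TZVP//B3LYP-D3(BJ)/def2-SVP in the gas phase. Next come a -79.4 kcal/mol reaction energy in electronic energy between the separate, relaxed molecules of the two sides at PBE0-D3(BJ)/def2-SVP//B3LYP-D3(BJ)/def2-SVP in the gas phase and a -76.9 kcal/mol reaction energy in electronic energy between the separate, relaxed molecules of the two sides at ωB97X-D/def2-SVP//B3LYP-D3(BJ)/def2-SVP in the gas phase. The remaining level assigns a -67.4 kcal/mol reaction energy in electronic energy between the separate, relaxed molecules of the two sides at M06-2X/def2-TZVP//B3LYP-D3(BJ)/def2-SVP in the gas phase.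

How far does each barrier stand from the value at the level of the geometry? For the second basis set, from B3LYP-D3(BJ)/def2-SVP to B3LYP-D3(BJ)/6-31G(d)//B3LYP-D3(BJ)/def2-SVP the barrier, counted from the separated molecules, falls by 1.4 kcal/mol; both barriers are in electronic energy in the gas phase. For the third basis set, from B3LYP-D3(BJ)/def2-SVP to B3LYP-D3(BJ)/def2-TZVP//B3LYP-D3(BJ)/def2-SVP the barrier, counted from the separated molecules, rises by 3.7 kcal/mol; both barriers are in electronic energy in the gas phase. For the second functional, from B3LYP-D3(BJ)/def2-SVP to PBE0-D3(BJ)/def2-SVP//B3LYP-D3(BJ)/def2-SVP the barrier, counted from the separated molecules, moves by 0.1 kcal/mol: the two values count as about the same; both barriers are in electronic energy in the gas phase. For the third functional, from B3LYP-D3(BJ)/def2-SVP to ωB97X-D/def2-SVP//B3LYP-D3(BJ)/def2-SVP the barrier, counted from the separated molecules, rises by 4.5 kcal/mol; both barriers are in electronic energy in the gas phase. The remaining comparison differs in both functional and basis set: from B3LYP-D3(BJ)/def2-SVP to M06-2X/def2-TZVP//B3LYP-D3(BJ)/def2-SVP the barrier, counted from the separated molecules, rises by 9.1 kcal/mol; both barriers are in electronic energy in the gas phase.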